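`C[N+:6]([C-:4](c1ccco1)[CH:1]=[CH2:5])=[CH2:7]`

One group separates these two reactions: the group on C4 is 2-furyl in `C[N+:6]([C-:4](c1ccco1)[CH:1]=[CH2:5])=[CH2:7]>>C[N:6]1[C:4](c2ccco2)=[CH:1][CH2:5][CH2:7]1` and trimethylsilyl in `C[Si](C)(C)[C-:4]([CH:1]=[CH2:5])[N+:6](C)=[CH2:7]>>C[Si](C)(C)[C:4]1=[CH:1][CH2:5][CH2:7][N:6]1C`. Every other atom is the same in both.

What do the two reactants have in common? In each, C4 carries a formal negative charge and is joined to N6, which carries a formal positive charge, a methyl group and a double bond to C7. C4 also holds C1, and C1 is doubly bonded to C5.

What must change? C7 and C5 are the two ends of this chain, so C7-C5 forms and closes the ring. The product `C[N:6]1[CH2:7][CH2:5][CH:1]=[C:4]1c1ccco1` has a five-membered ring. N6-C7 drops to a single bond, C1-C5 drops to a single bond, and C4-C1 rises to a double bond.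

Where does the varied group sit relative to all this? It stands on C4, an end of C4-C1, and C4 is joined to N6, the neighbour of C7. C4 is neither end of C7-C5.

How high is the barrier with each group? What follows is electronic energy at ωB97M-V/def2-TZVP on geometries from B3LYP-D3(BJ)/def2-SVP in the gas phase wherever nothing else is named, with each barrier counted from the reactant at its lowest located minimum. For this pair, the calculation finds that going from the trimethylsilyl member to the 2-furyl member raises the barrier in electronic energy above the reactant at its lowest located minimum at ωB97M-V/def2-TZVP//B3LYP-D3(BJ)/def2-SVP in the gas phase by 1.4 kcal/mol, from 8.5 kcal/mol to 9.9 kcal/mol.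

What does each transition state look like? How far along is it, how long is C7-C5 there, and what charge stands on C7 and on C5? By bond order is meant the Wiberg bond order in the IAO basis, by charge the IAO charge, at B3LYP-D3(BJ)/def2-SVP. In the optimised structures, the transition state is early in both members. At the ring-closing bond and its two carbons, the two members are about the same in the C7-C5 distance, the charge on C7 and the charge on C5, all at the transition state.

Where does the step end? Both products hold the ring, with the varied group still on C4. For the whole step as computed, the reaction energy in electronic energy between the separate, relaxed molecules of the two sides at ωB97M-V/def2-TZVP//B3LYP-D3(BJ)/def2-SVP in the gas phase for the 2-furyl member, -43.8 kcal/mol, is higher than that for the trimethylsilyl member, -47.3 kcal/mol.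

How far does the difference in barrier hang on the level of theory? A second computed pair of barriers stands beside the first: the barrier in electronic energy above the reactant at its lowest located minimum at B3LYP-D3(BJ)/def2-SVP in the gas phase for the 2-furyl member, 11.8 kcal/mol, is higher than that for the trimethylsilyl member, 9.2 kcal/mol.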